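`c1cc(-c2ccc(/C=C3/C(N(C(S3)=S)[CH:7][c:9]3ccccc3)=O)cc2)c(cc1N1C[C@@H](OC1=O)CNC(C)=O)F.[CH:8](C(=O)OC)=[CH2:4]`

The forecaster thought at once of the radical centre C7 in this reaction: `c1cc(-c2ccc(/C=C3/C(N(C(S3)=S)[CH:7][c:9]3ccccc3)=O)cc2)c(cc1N1C[C@@H](OC1=O)CNC(C)=O)F.[CH:8](C(=O)OC)=[CH2:4]>>S=C1N(C(=O)/C(=C/c2ccc(cc2)-c2ccc(N3C[C@H](CNC(C)=O)OC3=O)cc2F)S1)[C@@H:7]([CH2:4][CH:8]C(OC)=O)[c:9]1ccccc1`. C7 is bonded to the phenyl ring at C9 and to a ring nitrogen. That nitrogen belongs to a five-membered ring and is flanked by a carbonyl group and a thiocarbonyl group. The methyl acrylate has its ester group on C8, and C4 is the methylene end of the alkene. Between the two sides C7-C4 forms and C4-C8 falls to a single bond, which leaves the radical centre on C8, next to the ester group. In kind, the step is an attack of a carbon radical on an alkene that carries an acceptor group.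

The forecaster reasoned that the spin at C7 would spread into the phenyl ring. It thought the ring nitrogen would give only moderate extra stabilisation, since its lone pair would also be drawn toward the two flanking groups. The radical should be mildly nucleophilic and should suit the electron-poor acrylate end, which should lower the barrier somewhat. The forecaster expected costs on the other side. The benzylic delocalisation should be lost at the transition state, and the large heterocycle on a secondary centre should raise the barrier as well. The forecaster reasoned that the attraction between the two partners in their bound arrangement would add a little. A simple benzyl radical should add to an acrylate more easily, and this radical should need somewhat more energy. The forecaster reasoned that a stabilised radical would have a somewhat tighter forming bond at the transition state than a very reactive alkyl radical.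

Now the calculation. The energies and geometries were taken from OrbMol v2, which is a neural network potential. For the energies, gas-phase electronic energy is meant, measured from the complex of the two partners. The reactants face a 14.9 kcal/mol barrier. The blind guess of 11.0 kcal/mol for the barrier turned out 3.9 kcal/mol too low. The energy balance of the step comes to a -13.1 kcal/mol reaction energy, from one end of the path to the other. One conformer and arrangement of the partners was followed, and a lower one is not ruled out.

Next come the bonds themselves. The alkene bond appears with C4-C8 measuring 1.33 Å at the start of the path, C4-C8 measuring 1.36 Å at the saddle point and C4-C8 measuring 1.48 Å at the path's product end. The link between the radical carbon and the phenyl ring appears with a C7-C9 length of 1.41 Å at the start of the path, C7-C9 measuring 1.47 Å in the transition state and C7-C9 measuring 1.51 Å at the path's product end. That leaves the new bond, which appears with C7-C4 measuring 1.55 Å at the end of the path and C7-C4 measuring 2.21 Å at the saddle point. The forecast of 2.28 Å for C7-C4 lay 0.07 Å too long. The potential imitates ωB97M-V/def2-TZVPD.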